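Exam question: for the step `c1ccc(cc1)-c1c(=O)[nH]c(CC2CC2)[c:4]c1OC[CH:1]=[CH2:8]>>c1c(cccc1)-c1c(=O)[nH]c([c:4]2c1OC[CH:1][CH2:8]2)CC1CC1`, which bonds change, what does the transition state look like, and how high does the barrier lie?

C8-C4 forms, and as drawn no bond breaks. C8-C1, the double bond of the allyl group, becomes single. The change drawn is a closure of a six-membered ring by an aryl radical onto an allyl group.

C4 is the ring carbon drawn with the unpaired electron and with no hydrogen. One of its neighbours bears the cyclopropylmethyl group, and the other bears the oxygen of the allyloxy group. The phenyl group stands on the next ring carbon beyond that oxygen-bearing one. C8 is the terminal methylene of the allyl group, and C1 is the carbon between C8 and the methylene on oxygen. The link from C4 to C8 therefore runs through a ring carbon, the oxygen, that methylene and C1. In the product C4 and C8 are bonded, and the unpaired electron is drawn on C1.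

The calculation places C8-C1 at 1.32 Å at the path's start. How far apart are C8 and C4 at the transition state, and how far has C8-C1 stretched there? The computed structure shows C8-C4 at 2.33 Å at the saddle, beside C8-C1 at 1.34 Å in the transition state. The same two bonds come out as C8-C4 at 1.51 Å at the path's end and C8-C1 at 1.48 Å at the product end of the path.

How high is the barrier, and where does the step finish? For the energies, the measure is gas-phase electronic energy, from the minimum on the reactant side. The neural network potential OrbMol v2 yielded both geometries and energies. This step carries a barrier of 7.6 kcal/mol. The reaction comes out with a -39.1 kcal/mol reaction energy, between the two end minima. The barrier comes from a single initial conformer. The potential imitates ωB97M-V in def2-TZVPD.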